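What exactly changes between the two sides of this step, and what can I carry from it to a further step of its class?

Read the groups off the drawing, `C[C:5](=[CH2:2])[CH-:3][N+:1]#[C:4]C1CCCC1>>C[C:5]1=[CH:3][N:1]=[C:4](C2CCCC2)[CH2:2]1`: C4 bears a cyclopentyl group, C5 bears a methyl group, and C2 is a methylene end with two hydrogens.

The step drawn here, read from left to right, is a 1,5-electrocyclisation of a C-vinyl nitrile ylide.

On the left stands an open chain with two formal charges. C3 bears one hydrogen and the formal negative charge, and it is bonded to both C5 and N1. N1 bears the formal positive charge and is triply bonded to C4. C2 is doubly bonded to C5, and C2 and C4 are the two ends of the chain.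

On the right stands a five-membered ring of four carbons and one nitrogen, with no formal charge. The new bond is C4-C2, and it closes that ring. No bond breaks as drawn. C5-C2 drops to a single bond, which makes C2 a ring methylene between C4 and C5. C3-C5 rises to a double bond, and C3 keeps its one hydrogen in the ring. The triple bond C4-N1 is a double bond on the product side, and C4 has the cyclopentyl group, N1 and C2 as its three neighbours.

A reaction energy is the difference between the reactant and the product, each at its lowest located minimum; the comparison is of electronic energies in the gas phase; one set of geometries, optimised at B3LYP-D3(BJ)/def2-SVP, serves both levels.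

The reaction energy of this step is -40.2 kcal/mol at B3LYP-D3(BJ)/def2-SVP, -38.6 kcal/mol at B3LYP-D3(BJ)/def2-TZVP: the reaction energy shifts by +1.6 kcal/mol.

In this class, with 99 steps counted, the median shift is +1.2 kcal/mol, with eight of ten between +0.6 kcal/mol and +1.9 kcal/mol; this step, one of those counted, lies inside that span.

Given a further step of the class, add 1.2 kcal/mol to its reaction energy at B3LYP-D3(BJ)/def2-SVP to estimate the one at B3LYP-D3(BJ)/def2-TZVP; the margin is 0.7 kcal/mol, as far as that span reaches from the median; that margin is on the change of level alone.

Worked on this step, -40.2 kcal/mol plus 1.2 kcal/mol makes -39.0 kcal/mol; at B3LYP-D3(BJ)/def2-TZVP the calculation gives -38.6 kcal/mol, 0.4 kcal/mol away, inside the margin. On the same geometries the more reliable ωB97M-V/def2-TZVP gives this step a reaction energy of -48.8 kcal/mol.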